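Look at what sits on and next to the reacting atoms in this reaction: `COC(=O)C[C:9]1=[CH:5][C@H:3](C)[S:8](=O)(=O)[CH2:1]1>>COC(=O)C[C:9](/[CH:5]=[CH:3]\C)=[CH2:1].O=[S:8]=O`. The step drawn here, read from left to right, is a cheletropic loss of sulfur dioxide from a 3-sulfolene to a diene.

What does the reactant hold? It is a five-membered ring of four carbons and one sulfur, running C1, S8, C3, C5 and C9 around the ring. Which groups sit on those atoms? S8 carries two oxygens, each doubly bonded, and it is joined to the ring carbons C1 and C3. C1 is a methylene with two hydrogens. C3 is a stereocentre: it bears one hydrogen and a methyl group. C5 bears one hydrogen and is doubly bonded to C9. C9 has no hydrogen; its substituent is a methylene that carries a methyl ester group, which places the ester group one carbon away from the ring. The carbon-carbon double bond of the ring stands between C5 and C9, with C1 and C3 on either side of it, each attached to sulfur.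

Which bonds change? Two bonds break, C3-S8 and C1-S8, and S8 ends up with its two oxygens as sulfur dioxide, a molecule of its own. Three carbon-carbon bonds change their order in the same step: C5-C9 drops to a single bond, C3-C5 rises to a double bond, and C9-C1 rises to a double bond. As drawn, the bonds of the ester group, of the methylene next to it and of the methyl group on C3 stay as they are.

And what is new in the diene? The ring is gone, C1 is now a terminal methylene, and C3 is no longer a stereocentre, its double bond to C5 being drawn cis.

Both barriers count from the reactant at its lowest located minimum, at B3LYP-D3(BJ)/def2-SVP in the gas phase, with geometries and harmonic frequencies of that level; in this class one molecule passes through the saddle point. The energy that vibrations keep at absolute zero, the zero-point energy, differs between starting point and saddle point: that difference is added. This reaction's barrier: 21.5 kcal/mol in electronic energy, 19.8 kcal/mol with zero-point energy; the correction is -1.7 kcal/mol. 488 reactions of the class are counted: their median correction is -2.0 kcal/mol, and four of five run from -2.2 kcal/mol to -1.7 kcal/mol. A margin of 0.3 kcal/mol around the electronic barrier less 2.0 kcal/mol took in at least four in five of these reactions: keep it for a further reaction. Here: 19.5 kcal/mol with the median correction, 19.8 kcal/mol by the calculation: 0.3 kcal/mol apart, inside the margin. With the geometries unchanged, a better level, ωB97M-V/def2-TZVP, gives this step an electronic barrier of 37.8 kcal/mol.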